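Two bonds to make in `C[C:7]#[N+:2][CH2-:6].CC(C)(C)[C:8]#[C:4]C>>CC(C)(C)[C:8]1=[C:4](C)[CH2:6][N:2]=[C:7]1C`: C7-C8 and C6-C4; on the breaking side, C8-C4 drops to a double bond. As drawn, from left to right, this step is a 1,3-dipolar cycloaddition of a nitrile ylide to an alkyne.

The nitrile ylide is a chain of three atoms: C7, N2 and C6. C7 carries a methyl group and a triple bond to N2, which bears the formal positive charge. C6 is a methylene end bonded to N2, and it bears the formal negative charge. The alkyne has its triple bond between C8 and C4, with a tert-butyl group on C8 and a methyl group on C4. As drawn, C7 joins the tert-butyl carbon C8, and C6 joins the methyl carbon C4. New in the product is a neutral five-membered ring holding one nitrogen. C7 now bears its methyl group, a double bond to N2 and a bond to C8. C6 is a ring methylene between N2 and C4. C8 and C4 are the ring's alkene carbons.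

Counted from the complex of the two partners: electronic energies, gas phase, geometries from B3LYP-D3(BJ)/def2-SVP throughout. This step's barrier is 13.8 kcal/mol at B3LYP-D3(BJ)/def2-SVP and 14.6 kcal/mol at ωB97M-V/def2-TZVP: it moves by +0.8 kcal/mol. Computed alike, 61 steps of its class show a median move of +1.2 kcal/mol; eight of ten are found in the span from +0.5 kcal/mol to +1.9 kcal/mol: this step lies inside that span. The barrier at ωB97M-V/def2-TZVP of a next step computed alike is estimated by its barrier at B3LYP-D3(BJ)/def2-SVP with the class's median added, give or take 0.7 kcal/mol: eight of ten or more of the steps counted came within the allowance. The bare distance between this step's two barriers is 0.8 kcal/mol; after the median is added the sum, 15.0 kcal/mol, stands 0.4 kcal/mol away, within the allowance. This step is itself among the 61 steps counted.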